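What sits on the reacting atoms, and what must change there? The drawing comes before any answer: `C[Si](C)(C)[C:7]1=[C:1](C#N)[C:8](=[O:5])[C:10](=[O:4])[O:2]1>>C[Si](C)(C)[C:7]([C:1](C#N)=[C:8]=[O:5])=[O:2].[C-:10]#[O+:4]`. The ring as drawn has five atoms: O2, C7, C1, C8 and C10. C7 carries the trimethylsilyl group and C1 carries the cyano group. C8 and C10 are neighbouring carbonyl carbons, with O5 on C8 and O4 on C10. C10 is bonded to O2 and to C8, and both of these bonds break: O2-C10 and C10-C8. C10 leaves with O4 as carbon monoxide, and C10-O4 rises to a triple bond. In the remaining fragment, O2-C7 rises to a double bond, C8-C1 rises to a double bond, and C1-C7 drops to a single bond. The step drawn here, read from left to right, is a loss of carbon monoxide from a furan-2,3-dione to an alpha-oxoketene.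

How high is the saddle point of this step? And how far does that figure differ from level to level? The saddle point and the minima on both sides were optimised at B3LYP-D3(BJ)/def2-SVP, and every other level named here is a single point on those geometries. Energies are given in electronic energy at B3LYP-D3(BJ)/def2-SVP in the gas phase and a barrier is counted from the reactant at its lowest located minimum, unless something else is named.

The calculation arrives at a barrier that comes to 30.1 kcal/mol in electronic energy above the reactant at its lowest located minimum at B3LYP-D3(BJ)/def2-SVP in the gas phase. Taken with the dispersion term left out, a single point on those geometries yields a barrier that comes to 30.9 kcal/mol in electronic energy above the reactant at its lowest located minimum at B3LYP/def2-SVP//B3LYP-D3(BJ)/def2-SVP in the gas phase. A second basis set brings a barrier that comes to 29.6 kcal/mol in electronic energy above the reactant at its lowest located minimum at B3LYP/6-31G(d)//B3LYP-D3(BJ)/def2-SVP in the gas phase, and with the dispersion term restored on that basis set there is a barrier that comes to 28.8 kcal/mol in electronic energy above the reactant at its lowest located minimum at B3LYP-D3(BJ)/6-31G(d)//B3LYP-D3(BJ)/def2-SVP in the gas phase. Two further levels remain. On those geometries, one of them yields a barrier that comes to 28.6 kcal/mol in electronic energy above the reactant at its lowest located minimum at M06-2X/6-311+G(d,p)//B3LYP-D3(BJ)/def2-SVP in the gas phase. The other yields a barrier that comes to 34.8 kcal/mol in electronic energy above the reactant at its lowest located minimum at PBE0-D3(BJ)/def2-TZVP//B3LYP-D3(BJ)/def2-SVP in the gas phase.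

What about the two ends of the step? The calculation comes to a reaction energy of 25.4 kcal/mol in electronic energy between the separate, relaxed molecules of the two sides at B3LYP-D3(BJ)/def2-SVP in the gas phase. The single points in the same sequence bring a reaction energy of 22.5 kcal/mol in electronic energy between the separate, relaxed molecules of the two sides at B3LYP/def2-SVP//B3LYP-D3(BJ)/def2-SVP in the gas phase and a reaction energy of 22.4 kcal/mol in electronic energy between the separate, relaxed molecules of the two sides at B3LYP/6-31G(d)//B3LYP-D3(BJ)/def2-SVP in the gas phase. Next come a reaction energy of 25.3 kcal/mol in electronic energy between the separate, relaxed molecules of the two sides at B3LYP-D3(BJ)/6-31G(d)//B3LYP-D3(BJ)/def2-SVP in the gas phase and a reaction energy of 16.5 kcal/mol in electronic energy between the separate, relaxed molecules of the two sides at M06-2X/6-311+G(d,p)//B3LYP-D3(BJ)/def2-SVP in the gas phase. The series ends with a reaction energy of 28.1 kcal/mol in electronic energy between the separate, relaxed molecules of the two sides at PBE0-D3(BJ)/def2-TZVP//B3LYP-D3(BJ)/def2-SVP in the gas phase.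

How large is each difference in the barrier, set against the geometry's own level? The dispersion term comes up again here. At B3LYP-D3(BJ)/def2-SVP, in electronic energy, the D3(BJ) dispersion term moves the barrier, counted from the reactant at its lowest located minimum, by 0.8 kcal/mol: the two values count as about the same. For the second basis set, from B3LYP-D3(BJ)/def2-SVP to B3LYP/6-31G(d)//B3LYP-D3(BJ)/def2-SVP the barrier, counted from the reactant at its lowest located minimum, moves by 0.5 kcal/mol: the two values count as about the same (this shift includes the effect of dropping the dispersion correction); both barriers are in electronic energy in the gas phase. With the dispersion term on that basis set, from B3LYP-D3(BJ)/def2-SVP to B3LYP-D3(BJ)/6-31G(d)//B3LYP-D3(BJ)/def2-SVP the barrier, counted from the reactant at its lowest located minimum, falls by 1.3 kcal/mol; both barriers are in electronic energy in the gas phase. Of the two remaining levels, from B3LYP-D3(BJ)/def2-SVP to M06-2X/6-311+G(d,p)//B3LYP-D3(BJ)/def2-SVP the barrier, counted from the reactant at its lowest located minimum, falls by 1.5 kcal/mol; both barriers are in electronic energy in the gas phase. The series of barriers closes here: from B3LYP-D3(BJ)/def2-SVP to PBE0-D3(BJ)/def2-TZVP//B3LYP-D3(BJ)/def2-SVP the barrier, counted from the reactant at its lowest located minimum, rises by 4.7 kcal/mol; both barriers are in electronic energy in the gas phase.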